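`N#CC[C:1]#[N+:6][S-:8].O=C/[CH:3]=[CH:2]/c1ccco1`

Read as drawn, both reactions start from a three-atom chain, C1, N6 and S8, with C1 and S8 at its ends, and from the same enal `O=C/[CH:3]=[CH:2]/c1ccco1`. In that enal C3 carries the aldehyde group and C2 carries the furan ring. The chain is `N#CC[C:1]#[N+:6][S-:8]` in the cyanomethyl member and `FC(F)[C:1]#[N+:6][S-:8]` in the difluoromethyl member. C1-C3 and S8-C2 form, so a ring closes across the former double bond of the enal. The whole reaction of the cyanomethyl member is `N#CC[C:1]#[N+:6][S-:8].O=C/[CH:3]=[CH:2]/c1ccco1>>N#CC[C:1]1=[N:6][S:8][C@@H:2](c2ccco2)[C@@H:3]1C=O`.

The one change sits on C1, an atom that gains a bond. In the cyanomethyl member a methylene stands between C1 and the cyano group. In the difluoromethyl member both fluorine atoms sit on the carbon bonded directly to C1. Everything else in the two pairs is drawn alike.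

From these structures the forecaster reasoned that the reaction would be governed mainly by how high the filled frontier orbital of the chain sat. It reasoned that the pull of the cyano group would be weakened by the intervening methylene. The forecaster judged the difluoromethyl group to be the stronger inductive acceptor. That group should lower the filled orbital further and weaken the main interaction with the enal. The forecaster concluded that the cyanomethyl member should have the lower barrier. It expected a small separation between the two barriers because it judged the difference between the groups to be inductive.

Now the barriers. The level is ωB97M-V/def2-TZVP//B3LYP-D3(BJ)/def2-SVP in the gas phase and the energies are given in electronic energy, unless something else is named; a barrier is counted from the separated molecules. The blind forecast that the cyanomethyl member would have the lower barrier holds: the barrier in electronic energy above the separated molecules at ωB97M-V/def2-TZVP//B3LYP-D3(BJ)/def2-SVP in the gas phase for the cyanomethyl member, 1.5 kcal/mol, is lower than that for the difluoromethyl member, 3.5 kcal/mol. On the size of the separation, the blind forecast of 1.2 kcal/mol for the gap by which the cyanomethyl member would lie below the other, both barriers taken in electronic energy above the separated molecules at ωB97M-V/def2-TZVP//B3LYP-D3(BJ)/def2-SVP in the gas phase, came out 0.8 kcal/mol too small, which counts as a hit. Going from the cyanomethyl member to the difluoromethyl member, the barrier in electronic energy above the separated molecules at ωB97M-V/def2-TZVP//B3LYP-D3(BJ)/def2-SVP in the gas phase of the difluoromethyl member lies 2.0 kcal/mol above that of the cyanomethyl member.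

Each transition state can now be taken bond by bond. The bond to ask about at the outset is C1-C3, at the atom that bears the varied group, and then S8-C2. Bond orders are Wiberg bond orders in the IAO basis, at B3LYP-D3(BJ)/def2-SVP. The two members are about the same in the mean share of their change in bond order that the two forming bonds have made, the share of its change in bond order that C1-C3 has made, the share of its change in bond order that S8-C2 has made and the synchronicity, all at the transition state. Along the path, the transition state is early in both members.

The step ends in the ring products `N#CC[C:1]1=[N:6][S:8][C@@H:2](c2ccco2)[C@@H:3]1C=O` and `O=C[C@@H:3]1[C:1](C(F)F)=[N:6][S:8][C@H:2]1c1ccco1`. C1-N6, drawn triple in the reactant, is drawn double in the product, and C3-C2, drawn double in the enal, is drawn single. For the energy of the whole step, the reaction energy in electronic energy between the separate, relaxed molecules of the two sides at ωB97M-V/def2-TZVP//B3LYP-D3(BJ)/def2-SVP in the gas phase for the difluoromethyl member, -52.8 kcal/mol, is lower than that for the cyanomethyl member, -50.8 kcal/mol. Last come the barriers at the level of the geometries: the barrier in electronic energy above the separated molecules at B3LYP-D3(BJ)/def2-SVP in the gas phase for the cyanomethyl member, -4.2 kcal/mol, is lower than that for the difluoromethyl member, -1.9 kcal/mol.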